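`Fc1cccc([C:9](c2cccc(F)c2)=[O+:7][O-:8])c1.[OH2:6]>>Fc1cccc([C:9](c2cccc(F)c2)([O:7][OH:8])[OH:6])c1`

`C1CC([C:9](C2CCC2)=[O+:7][O-:8])C1.[OH2:6]>>C1CC([C:9](C2CCC2)([O:7][OH:8])[OH:6])C1`

The pair shown is made of two reactions of a single class: from left to right as drawn, an addition of the O-H bond of a single water or alcohol molecule across a carbonyl oxide, computed in the gas phase each time.

The 3-fluorophenyl member and the cyclobutyl member share one reacting core. In each, the left-hand side holds two molecules: a water molecule with its O6-H6 bond, and a carbonyl oxide in which C9 is double-bonded to O7. O7 bears a formal positive charge and is bonded to O8, which bears a formal negative charge. The right-hand side is one uncharged molecule. Its new bonds are C9-O6 and O8-H6; O6-H6 is lost, and C9-O7 drops to a single bond. On the right-hand side, C9 bears a hydroxyl group through O6 and a hydroperoxy group through O7, and the outer oxygen O8 holds the former H6. The group that is changed is the one on C9, and it stands there twice on each side. In the 3-fluorophenyl member, C9 carries two 3-fluorophenyl groups, each a six-membered aromatic ring with its fluorine at the ring's position three, counted from the ring carbon bonded to C9. In the cyclobutyl member, C9 carries two cyclobutyl groups, each a four-membered saturated ring. In both members, a ring carbon of each group is bonded directly to C9, on the left-hand side and on the right-hand side alike, and C9 is an atom whose bonds change.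

Only the kind of energy changes; level and medium stay B3LYP-D3(BJ)/def2-SVP and the gas phase; for both members the reaction energy is taken between the separate, relaxed molecules of the two sides, right-hand side less left-hand side; two reaction energies within 1.0 kcal/mol of each other are too close to call; otherwise the more negative one is named as the lower; the four numbers rest on the structures optimised at B3LYP-D3(BJ)/def2-SVP, on which the harmonic frequencies are computed at the same level; free energy is meant at 298.15 K, with each molecule as an ideal gas at 1 atm; a product that is one molecule has less free motion than the two reactants had, and only the free energy counts that loss of entropy.

The 3-fluorophenyl member has a reaction energy of -41.6 kcal/mol in electronic energy, the cyclobutyl member one of -45.5 kcal/mol: a difference of 3.9 kcal/mol, and the cyclobutyl member lies lower.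

Taken in free energy, the reaction energy is -28.7 kcal/mol in the 3-fluorophenyl member's case and -30.2 kcal/mol in the cyclobutyl member's; the cyclobutyl member's reaction energy is the lower of the two, by 1.5 kcal/mol.

On paper, the cyclobutyl member's reaction forwards and the 3-fluorophenyl member's backwards add up to an exchange, whose energy is the cyclobutyl member's reaction energy less the 3-fluorophenyl member's.

The step from electronic energy to free energy changes the reaction energy of the 3-fluorophenyl member by +12.9 kcal/mol and that of the cyclobutyl member by +15.3 kcal/mol: the difference goes from -3.9 kcal/mol to -1.5 kcal/mol, a change of 2.4 kcal/mol.

For 132 pairs from 95 reactions of the class, this change of the kind of energy shifts a reaction energy by 15.4 kcal/mol and the difference within a pair by 0.7 kcal/mol, median sizes; in eight pairs out of ten the difference changes by at most 1.6 kcal/mol; of 87 pairs with a lower member in electronic energy, that member is still the lower in free energy in 79, the other one in 1, and the call is too close in 7; this pair is part of that count.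

For a pair of the class that was not counted, take the difference as it stands in electronic energy and use that value in free energy: eight pairs out of ten stay within 1.6 kcal/mol; of the 87 ranked pairs the ranking survives in 79; for a single reaction energy the median shift is 15.4 kcal/mol, two times the difference's 0.7 kcal/mol or more; whether the harmonic treatment is right in itself, these counts do not say.

The rule, applied to this pair, misses by 2.4 kcal/mol, outside the 1.6 kcal/mol allowed; the ranking is the same both times: the cyclobutyl member lies lower in electronic energy and in free energy.

How often such an estimate holds was counted on some computed cases of the class; for further cases it may hold less often.

On the same geometries the more reliable ωB97M-V/def2-TZVP gives electronic reaction energies of -43.8 kcal/mol for the 3-fluorophenyl member and -43.0 kcal/mol for the cyclobutyl member. By those values the two reaction energies are too close to rank. In free energy, by the same corrections as above, they become -30.9 kcal/mol for the 3-fluorophenyl member and -27.7 kcal/mol for the cyclobutyl member, so there the 3-fluorophenyl member has the lower reaction energy, the reverse of the order found above.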